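`C[C:8](=O)[O:9]/[CH:3]=[N:1]/c1cc(F)cc(F)c1>>C[C:8](=O)[N:1](c1cc(F)cc(F)c1)[CH:3]=[O:9]`

`CC(C)/[N:1]=[CH:3]/[O:9][C:8](C)=O>>CC(C)[N:1]([C:8](C)=O)[CH:3]=[O:9]`

The two reactions shown share their class: either one, taken from left to right as drawn, is a Mumm rearrangement.

Both reactions share one reacting framework, and each has a single molecule on the left-hand side and a single molecule on the right-hand side. In each left-hand molecule, the acetyl carbon C8 is bonded to O9, O9 is bonded to C3, and C3 carries one hydrogen and a double bond to N1. In each right-hand molecule, N1 is bonded to C8, to C3 and to the carbon of the varied group, and C3 is a formyl carbon with a double bond to O9. In both reactions, the right-hand side has the new bond N1-C8, and O9-C8 is lost. C3-O9 rises to a double bond, and C3-N1 drops to a single bond. The one group that is changed is the substituent on N1: a 3,5-difluorophenyl ring in the 3,5-difluorophenyl member and an isopropyl group in the isopropyl member. On both sides of each reaction, this group is attached directly to N1, so its attaching carbon stands next to an atom whose bonds change. The two fluorine atoms of the ring and the two methyl groups of the isopropyl group stand further off.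

Right-hand side less left-hand side, taken between the reactant and the product, each at its lowest located minimum: that is either member's reaction energy; neither the kind of energy nor the level changes: each number is an electronic reaction energy at B3LYP-D3(BJ)/def2-SVP; lower means more negative or less positive, and a lower member is named only where the two differ by more than 1.0 kcal/mol; the structures of reactants and products were optimised once, in the gas phase, and both media use them.

In the gas phase, -15.2 kcal/mol is computed as the reaction energy of the 3,5-difluorophenyl member, -16.6 kcal/mol as that of the isopropyl member; the two differ by 1.4 kcal/mol, with the isopropyl member the lower.

The reaction energies in a conductor-like polarizable continuum model of toluene are -15.7 kcal/mol (the 3,5-difluorophenyl member) and -17.0 kcal/mol (the isopropyl member); the difference comes to 1.3 kcal/mol, and the lower value belongs to the isopropyl member.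

Run the isopropyl member's reaction forwards and the 3,5-difluorophenyl member's backwards, on paper: the energy of that exchange is the isopropyl member's reaction energy less the 3,5-difluorophenyl member's.

The shifts from the gas phase to the conductor-like model of toluene are -0.5 kcal/mol (the 3,5-difluorophenyl member) and -0.4 kcal/mol (the isopropyl member): the difference goes from -1.4 kcal/mol to -1.3 kcal/mol, a change of 0.1 kcal/mol.

The count for this class covers 136 pairs built from 109 reactions: one reaction energy shifts by 0.5 kcal/mol and a pair's difference by 0.3 kcal/mol (median sizes); in eight pairs out of ten the difference changes by 0.6 kcal/mol at most; ranking is possible in the gas phase for 96 pairs: in the conductor-like model of toluene the ranking comes out the same in 93, opposite in none, too close to call in 3; that count includes this pair.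

If the pair is a new one of this class, the difference in the gas phase is kept as the estimate in the conductor-like model of toluene, with 0.6 kcal/mol either way covering eight cases out of ten; of the 96 ranked pairs the ranking survives in 93; the 0.3 kcal/mol of a difference compares with 0.5 kcal/mol for a reaction energy on its own: larger, though not double; the accuracy of the continuum model is not what these counts test.

This pair's own difference changes by 0.1 kcal/mol between the two settings, within the rule's 0.6 kcal/mol; and the isopropyl member keeps the lower reaction energy from the gas phase to the conductor-like model of toluene.

How often such an estimate holds was counted on some computed cases of the class; for further cases it may hold less often.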